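`C/C(=[C-:5]/C)[N+:2](=[O:7])[CH3:4]`

C4-C5 has to be made and C4-N2 has to be broken in `C/C(=[C-:5]/C)[N+:2](=[O:7])[CH3:4]>>CC(=[C:5](C)[CH3:4])[N:2]=[O:7]`. The class of this step gathers steps that start from one molecule, drawn from a public data set and recomputed at one level, in each of which, as here, a carbon-carbon bond forms and a carbon-nitrogen bond breaks. For the class it counts which bonds change and which of them share an atom, nothing else in the molecule; no member has more than 10 non-hydrogen atoms. The reactant is one small open-chain molecule of seven non-hydrogen atoms: five carbons, one nitrogen and one oxygen. As drawn it is neutral overall and carries two formal charges, minus on C5 and plus on N2. C5 is one end of a carbon-carbon double bond. It bears a methyl group and the negative charge, and it has no hydrogen. The other end of that double bond has no label; it bears a methyl group of its own and N2. N2 has three neighbours: that unlabelled alkene carbon, the methyl carbon C4 and O7, to which it is double-bonded. O7 has no other neighbour. C4 is a methyl carbon with three hydrogens, and in the reactant N2 is its one bonding partner among the heavy atoms. The product is an uncharged alkene in which C5 now bears two methyl groups, one of them C4. N2 has lost its methyl group and is left with two neighbours, the alkene carbon and O7, as a nitroso group on the double bond. Both barriers count from the minimum at the reactant end of the path, at B3LYP-D3(BJ)/def2-SVP, with geometries and harmonic frequencies of that level, as an ideal gas at 298.15 K and 1 atm; in this class one molecule passes through the saddle point. From electronic to Gibbs free energy a barrier adds three changes: zero-point energy, thermal enthalpy, and entropy times minus the temperature. This step's barrier is 24.8 kcal/mol in electronic energy and 23.2 kcal/mol in free energy: a correction of -1.6 kcal/mol. Over 135 counted steps of the class: a median correction of -1.6 kcal/mol, -3.1 kcal/mol to -0.2 kcal/mol for four in five; this step's correction lies inside that range. A margin of 1.5 kcal/mol around the electronic barrier less 1.6 kcal/mol took in at least four in five of these steps: keep it for a further step. 24.8 kcal/mol less 1.6 kcal/mol leaves 23.2 kcal/mol; computed: 23.2 kcal/mol; the gap, 0.0 kcal/mol, lies inside the margin.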